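Shown `C([c:10]1[c:8](Cl)[cH:2][c:1]([O:7][C:3](C)(C)[CH:6]=[CH2:9])c(c1)[C@H]1[C@@H]([C@@H](O)[C@@H]([C@@H](CO)O1)O)O)c1ccc(cc1)CC>>[C:1]1(C([C@@H]2O[C@H](CO)[C@@H](O)[C@H](O)[C@H]2O)=C[C:10](=[C:8](Cl)[C@H:2]1[CH2:9][CH:6]=[C:3](C)C)Cc1ccc(cc1)CC)=[O:7]`, the forecaster thought of one thermally allowed shift through a six-membered array. The forecaster pictured a transition state with considerable dissociative character. The forecaster reasoned that the two methyl groups on C3 should stabilise developing positive charge and radical character there. It reasoned that these groups should also weaken the ether bond. The forecaster expected C3-O7 to stretch early and substantially. It expected a smaller barrier than a plain allyl aryl ether would have. The forecaster expected bond formation at C2 to lag, since C9 would have to attack a position that was still partly aromatic. The forecaster thought the forming C9-C2 distance should remain longer than the breaking bond. The forecaster guessed one barrier and one length for each of these two bonds.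

Now the drawing itself. In the reactant O7 links ring carbon C1 to C3, and C3 carries two methyl groups and the vinyl group of C6 and C9. C2 carries hydrogen and stands between C1 and C8. C8 carries the chlorine, and C10 next to it carries a benzyl group with an ethyl substituent. The other neighbour of C1 carries the sugar ring. In kind, the step is a Claisen rearrangement of an allyl aryl ether. Between the two drawings C9-C2 forms and C3-O7 breaks. O7-C1, C6-C3 and C8-C10 each rise to a double bond. C1-C2, C2-C8 and C9-C6 each drop to a single bond. In the product C1 is a ketone carbon, and C2 carries hydrogen and the new side chain.

How high is the step? Behind energies and geometries stands a neural network potential named OrbMol v2. For what comes next, energies are gas-phase electronic energy, counted from the minimum on the reactant side, if nothing else is said. This step has a barrier of 33.6 kcal/mol. The blind guess of 30.0 kcal/mol for the barrier was 3.6 kcal/mol too low. Reactant and product are set apart by a reaction energy of 6.7 kcal/mol, from one end of the path to the other. The barrier is that of a single initial conformer.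

Next come the bonds themselves. GFN2-xTB supplied the bond orders, of Wiberg's kind. How far have they changed at the transition state? The two bonds that form and break show a bond order of 0.32 for C9-C2 at the saddle and a bond order of 0.26 for C3-O7. Within the ring the calculation gives a bond order of 1.19 for C1-C2, a bond order of 1.26 for C2-C8 and a bond order of 1.50 for C8-C10. Off the ring the same structure has a bond order of 1.45 for O7-C1, a bond order of 1.39 for C6-C3 and a bond order of 1.50 for C9-C6.

That leaves the distances. The bond that breaks appears as C3-O7 at 1.45 Å at the reactant end and as C3-O7 at 2.13 Å in the transition state. The guess of 2.35 Å for C3-O7 was 0.22 Å too long. The bond that forms appears as C9-C2 at 1.57 Å at the end of the path and as C9-C2 at 2.18 Å at the saddle point. The forecast of 2.55 Å for C9-C2 lay 0.37 Å too long. The potential imitates ωB97M-V/def2-TZVPD. The energy of the saddle point was lowered by three tenths of a kcal/mol, to match DFT on related steps.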